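`C[C:8](=[O:7])[N:9](C)[SiH2:2]c1ccccc1Cl`

Start with what you can read off the drawing. Si2 carries two hydrogens and an ortho-chlorophenyl ring, N9 carries a methyl group, and C8 carries a methyl group of its own beside O7. Here is the step as drawn, with labels on the reacting atoms: `C[C:8](=[O:7])[N:9](C)[SiH2:2]c1ccccc1Cl>>C/[C:8]([O:7][SiH2:2]c1ccccc1Cl)=[N:9]\C`. The step drawn here, read from left to right, is a 1,3-shift of a silyl group from nitrogen to oxygen. So what must change? Si2-O7 forms and Si2-N9 breaks, N9-C8 rises to a double bond, and C8-O7 drops to a single bond.

Now take the drawings alone. What would you make of the path from them? The forecaster pictured Si2 bound to N9 and O7 at once at the transition state. It reasoned that silicon would tolerate a fifth ligand well. The forecaster concluded that the path would run in one stage. The forecaster argued that Si2-O7 would change before Si2-N9 because silicon would readily accept that fifth ligand. The forecaster judged that the transition state would be central. The forecaster reasoned that the two hydrogens would leave Si2 open to O7 and that the chlorine-bearing ring would make Si2 more electrophilic. The forecaster thought that the cyclic arrangement and the turning of the silyl group would be the main costs of the barrier.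

What does the calculation make of all this? For what follows, energies are given in electronic energy at B3LYP-D3(BJ)/def2-SVP in the gas phase and a barrier is counted from the minimum at the reactant end of the path, unless something else is named. Also, by bond order is meant the Wiberg bond order in the IAO basis.

Keep your eye on Si2, O7 and N9. 3% into the stretch of the path in which the bonds change, the electronic energy at B3LYP-D3(BJ)/def2-SVP in the gas phase stands at 4.7 kcal/mol above the minimum at the reactant end of the path; Si2-O7 is 2.50 Å long (bond order 0.10), Si2-N9 is 1.81 Å long (0.75).

How many stages does the path have? The blind forecast that the path would run in one stage holds: the path runs in one stage.

Where does the transition state lie? The transition state comes at 45% of the stretch of the path in which the bonds change. Turning to the bonds at that saddle point, the blind forecast that the transition state would be central holds: the two forming and breaking bonds have made 51% of their change in bond order at the transition state, on average: by that measure (under 40% early, over 60% late) it is central; where it lies on the way, in per cent of the stretch, is another measure.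

How high is that saddle point? The calculation gives a barrier that comes to 12.3 kcal/mol in electronic energy above the minimum at the reactant end of the path at ωB97M-V/def2-TZVP//B3LYP-D3(BJ)/def2-SVP in the gas phase. Beside it stands a barrier that comes to 14.7 kcal/mol in electronic energy above the minimum at the reactant end of the path at B3LYP-D3(BJ)/def2-SVP in the gas phase. The blind forecast of 25.0 kcal/mol for the barrier in electronic energy above the minimum at the reactant end of the path at B3LYP-D3(BJ)/def2-SVP in the gas phase lies 10.3 kcal/mol over the calculated value.

Do Si2-O7 and Si2-N9 change together or one after the other? Si2-O7 reaches half of its change at 41% of the stretch of the path in which the bonds change, and Si2-N9 reaches half of its change at 49% of that stretch. The blind forecast that Si2-O7 would change before Si2-N9 along the path has the numbers leaning for it: they put Si2-O7 ahead, though not by enough on every measure for a firm call.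

Now return to the atoms around Si2, with O7 and N9 in view. 50% into the stretch of the path in which the bonds change, the electronic energy at B3LYP-D3(BJ)/def2-SVP in the gas phase stands at 14.6 kcal/mol above the minimum at the reactant end of the path; Si2-O7 is 1.91 Å long (bond order 0.48), Si2-N9 is 2.04 Å long (0.43). From the point at 50% of that stretch the energy has 9.2 kcal/mol yet to fall to the minimum at the product end of the path. The step as drawn comes with a 5.4 kcal/mol reaction energy in electronic energy between the minima at the two ends of the path at B3LYP-D3(BJ)/def2-SVP in the gas phase.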